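The forecaster could see the two reactants, `NC[C:6]#[N:8]` and `C[CH2:7][O:3]N`, the single product `C[CH2:7]/[N:8]=[C:6](/CN)[O:3]N`, and the list of bonds that change. It could see no geometry of the saddle point and no energy. The drawn structures say this much. In the reactants C7 is the methylene carbon of an ethyl group and is bonded to O3, which also carries an amino group. C6 and N8 are the two atoms of a cyano group, and C6 bears an aminomethyl group. In the product the ethyl group stands on N8 and the aminooxy group on C6. Between the two sides C7-N8 forms, O3-C6 forms, and C7-O3 breaks. The four reacting atoms C7, O3, C6 and N8 make up a ring of four atoms at the transition state.

The forecaster pictured C7 held between O3 and N8 as in a displacement at a saturated carbon. It reasoned that the cyano nitrogen would be a weak donor, since its lone pair should point along the axis of the group. The forecaster judged such a ring of four heavy atoms to be electronically poor. From this one would expect a high barrier, which the forecaster thought would be offset only in part by the trade of a triple bond for a double bond and a new single bond to oxygen. For the geometry, the forecaster expected C7-O3 to be stretched beyond a normal single bond but not severed. It reasoned that O3-C6 should be somewhat shorter than C7-O3, since oxygen should advance on the cyano carbon more readily than the alkyl group is handed over. The forecaster assumed that making and breaking would stand at about the same stage and that the transition state would be central.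

Next to this stands the geometry of the saddle point, for which the calculation gives 2.38 Å for C7-N8 and 1.66 Å for O3-C6 and 2.12 Å for C7-O3 at the transition state. On the two bonds to oxygen: O3-C6 at the transition state, 1.66 Å, is shorter than C7-O3, 2.12 Å. How much bonding these distances carry is a matter of bond orders; the charges are IAO charges and the bond orders are of Wiberg's kind, in the IAO basis, at B3LYP-D3(BJ)/def2-SVP on the data set's geometries. The calculation gives a C7-N8 bond order of 0.36 at the transition state, an O3-C6 bond order of 0.58 and a C7-O3 bond order of 0.37. The cyano bond itself shows a C6-N8 bond order of 2.30. As shares of each bond's change: C7-N8 has made 35% of its change in bond order, O3-C6 has made 58% of its change in bond order, and C7-O3 has made 62% of its change in bond order. On the two bonds at the migrating carbon: at the transition state, C7-O3 is further along than C7-N8. For these two bonds breaking thus runs ahead of making, whereas the forecaster had assumed about the same stage. Over the whole set, on average the three forming and breaking bonds stand at 52% of their change in bond order at the transition state, and the calculation gives a synchronicity of 0.84 at the transition state. The charges on the ring atoms are a charge of -0.08 e on C7 at the transition state, a charge of -0.34 e on O3 and a charge of 0.22 e on C6, beside a charge of -0.39 e on N8.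

The remaining question is how high the saddle point stands. On the convention: unless something else is named, an energy here is an electronic energy at B3LYP-D3/TZVP in the gas phase, and a barrier is counted from the separate reactants, each as the data set optimised it on its own. The energies are the RGD1 data set's own, at B3LYP-D3/TZVP; the set assigned the saddle point to this reaction with a trained classifier and reports no path followed from it at a DFT level; bond orders and charges are ours, at B3LYP-D3(BJ)/def2-SVP on the data set's geometries. For the forward direction the calculation gives a barrier in electronic energy at B3LYP-D3/TZVP in the gas phase (above the separate reactants, each as the data set optimised it on its own) that comes to 64.6 kcal/mol. Between the two sides it gives a reaction energy in electronic energy at B3LYP-D3/TZVP in the gas phase (between the molecules of the two sides, each as the data set optimised it on its own) that comes to -12.1 kcal/mol. For the way back it gives a 76.7 kcal/mol reverse barrier in electronic energy at B3LYP-D3/TZVP in the gas phase (above the product as the data set optimised it on its own).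

The verdicts come item by item. On the barrier: the blind forecast of 45.0 kcal/mol for the barrier in electronic energy at B3LYP-D3/TZVP in the gas phase (above the separate reactants, each as the data set optimised it on its own) lies 19.6 kcal/mol under the calculated value. On the forming bond to oxygen: the blind forecast of 1.95 Å for O3-C6 at the transition state is 0.29 Å longer than the calculated value. On the breaking bond: the forecast of 2.05 Å for C7-O3 is 0.07 Å shorter than the calculated value and counts as a hit. On the position of the saddle point: the blind forecast that the transition state would be central holds: this is a central transition state.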